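What sits on the reacting atoms? In `COC/[CH:9]=[CH:8]/[CH:1]=[CH2:3].c1coc([CH:4]=[O:2])n1>>COC[C@@H:9]1[CH:8]=[CH:1][CH2:3][O:2][C@@H:4]1c1ncco1`, C9 carries a methoxymethyl group, C3 is a methylene end, C4 is the aldehyde carbon bearing the oxazole ring, and O2 is its carbonyl oxygen. The step drawn here, read from left to right, is a hetero-Diels-Alder reaction of a diene with a heterodienophile.

Which bonds have to change? C9-C4 and C3-O2 form, C4-O2 drops to a single bond, C9-C8 and C1-C3 drop to single bonds, and C8-C1 rises to a double bond, so a ring of six atoms closes. The path in question is the endo one.

What could one say from the structures alone? The forecaster reasoned that the ring nitrogen would lower the acceptor orbital of the carbonyl. It reasoned that the diene would be only a weak donor. The forecaster argued that a strong carbon-oxygen double bond would keep a carbonyl partner above an alkene in barrier. The methoxymethyl group on C9 should hinder the new carbon-carbon bond. The forecaster inferred its barrier from these points. The forecaster pictured a trade of two pi bonds for two sigma bonds. It thought the strong carbonyl pi bond and the lost conjugation would shrink the gain. The cyclic product should still lie clearly below the reactants.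

So what has to be fixed before a barrier means anything? Unless something else is named, barriers are counted from the separated molecules and given in electronic energy, in the gas phase, at ωB97M-V/def2-TZVP//B3LYP-D3(BJ)/def2-SVP. The calculation arrives at a 20.6 kcal/mol barrier at ωB97M-V/def2-TZVP//B3LYP-D3(BJ)/def2-SVP in the gas phase, in electronic energy, above the separated molecules. The blind forecast of 24.0 kcal/mol for the barrier in electronic energy above the separated molecules at ωB97M-V/def2-TZVP//B3LYP-D3(BJ)/def2-SVP in the gas phase came out 3.4 kcal/mol too high.

Is bare electronic energy the right quantity to quote? With zero-point energy included, the figure is a 22.8 kcal/mol barrier at ωB97M-V/def2-TZVP//B3LYP-D3(BJ)/def2-SVP in the gas phase, in electronic energy with zero-point energy, above the separated molecules. The enthalpy of activation is the difference in enthalpy between the saddle point and the separated molecules, with zero-point and thermal energy joined to the electronic energy. For that quantity the saddle point stands at a 21.8 kcal/mol barrier at ωB97M-V/def2-TZVP//B3LYP-D3(BJ)/def2-SVP in the gas phase, in enthalpy, above the separated molecules. What does free energy say? The harmonic treatment comes to a 37.0 kcal/mol barrier at ωB97M-V/def2-TZVP//B3LYP-D3(BJ)/def2-SVP in the gas phase, in free energy (harmonic, 1 atm), above the separated molecules. Low modes treated after Grimme yield a 37.5 kcal/mol barrier at ωB97M-V/def2-TZVP//B3LYP-D3(BJ)/def2-SVP in the gas phase, in free energy (low modes after Grimme, 1 atm), above the separated molecules. And the standard state? The other choice brings a 35.1 kcal/mol barrier at ωB97M-V/def2-TZVP//B3LYP-D3(BJ)/def2-SVP in the gas phase, in free energy (harmonic, 1 M), above the separated molecules, and alongside it stands a 35.6 kcal/mol barrier at ωB97M-V/def2-TZVP//B3LYP-D3(BJ)/def2-SVP in the gas phase, in free energy (low modes after Grimme, 1 M), above the separated molecules.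

What happens when only the level changes? Keeping the structures of the saddle point and of the minima on both sides as B3LYP-D3(BJ)/def2-SVP gave them, the barrier in electronic energy above the separated molecules in the gas phase is 14.8 kcal/mol at B3LYP-D3(BJ)/def2-SVP, 26.2 kcal/mol at B3LYP/6-31G(d), 13.0 kcal/mol at PBE0-D3(BJ)/def2-SVP, 17.2 kcal/mol at PBE0-D3(BJ)/def2-TZVP and 20.6 kcal/mol at ωB97M-V/def2-TZVP. In the first comparison, from B3LYP-D3(BJ)/def2-SVP to B3LYP/6-31G(d)//B3LYP-D3(BJ)/def2-SVP the barrier, counted from the separated molecules, rises by 11.4 kcal/mol; both barriers are in electronic energy in the gas phase. In the second, from B3LYP-D3(BJ)/def2-SVP to PBE0-D3(BJ)/def2-SVP//B3LYP-D3(BJ)/def2-SVP the barrier, counted from the separated molecules, falls by 1.8 kcal/mol; both barriers are in electronic energy in the gas phase. In the third, from B3LYP-D3(BJ)/def2-SVP to PBE0-D3(BJ)/def2-TZVP//B3LYP-D3(BJ)/def2-SVP the barrier, counted from the separated molecules, rises by 2.4 kcal/mol; both barriers are in electronic energy in the gas phase.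

Where does the step lead? The path ends with a -22.7 kcal/mol reaction energy at ωB97M-V/def2-TZVP//B3LYP-D3(BJ)/def2-SVP in the gas phase, in electronic energy, between the minima at the two ends of the path. The geometry's own level has a -18.6 kcal/mol reaction energy at B3LYP-D3(BJ)/def2-SVP in the gas phase, in electronic energy, between the minima at the two ends of the path. The separate molecules give a -27.4 kcal/mol reaction energy at ωB97M-V/def2-TZVP//B3LYP-D3(BJ)/def2-SVP in the gas phase, in electronic energy, between the separate, relaxed molecules of the two sides. Concerning the overall balance, the blind forecast of -16.0 kcal/mol for the reaction energy in electronic energy between the separate, relaxed molecules of the two sides at ωB97M-V/def2-TZVP//B3LYP-D3(BJ)/def2-SVP in the gas phase came out 11.4 kcal/mol too high.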